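`[F:6][C:5][F:8].CC(C)(c1cccc(F)c1)[C:9]#[CH:4]>>CC(C)(c1cccc(F)c1)[C:9]1=[CH:4][C:5]1([F:6])[F:8]`

`[F:6][C:5][F:8].CCC(C)(C)[C:9]#[CH:4]>>CCC(C)(C)[C:9]1=[CH:4][C:5]1([F:6])[F:8]`

Each of the two reactions drawn here, read from left to right, is an addition of a singlet carbene to an alkyne (a cyclopropene forms).

A single group separates the two structures: the 3-fluorophenyl member carries a benzene ring with one fluorine atom meta to its point of attachment, and the ethyl member carries an ethyl group in that position. In both members the carbene partner is difluorocarbene, whose carbon C5 bears F6 and F8 and has no other substituent. The other partner is a terminal alkyne with the triple bond C4-C9: C4 bears a hydrogen, and C9 bears a quaternary carbon. That quaternary carbon holds two methyl groups and the varied group. The varied group sits further off from the reacting atoms: C9 is bonded to the quaternary carbon, and the varied group is bonded to that carbon, with no bond of its own to C4, C5 or C9. In each reaction two bonds form, C5-C4 and C5-C9, and no bond breaks as drawn. C4-C9, drawn as a triple bond in the alkyne, is drawn as a double bond in the product. C5 keeps F6 and F8 in the drawing, and C4 keeps its hydrogen. Each product is a cyclopropene, a three-membered ring with a ring double bond. Its two fluorine atoms stand on the saturated ring carbon, and the quaternary carbon stands on an alkene carbon of the ring.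

All barriers here come from one level, B3LYP-D3(BJ)/def2-SVP, in the gas phase; a gap is called only where it is larger than 1.0 kcal/mol; the geometries come from B3LYP-D3(BJ)/def2-SVP for both kinds of energy, the harmonic frequencies from the same level; the two barriers have the same kind of zero: the separated molecules; for the free energies every molecule counts as an ideal gas at 1 atm and 298.15 K; at the saddle point the two molecules move as one: of two molecules' translation and rotation only one molecule's is left, and the free energy counts that loss where the electronic energy does not.

For the 3-fluorophenyl member the barrier in electronic energy is 5.7 kcal/mol, for the ethyl member it is 4.2 kcal/mol, a gap of 1.5 kcal/mol with the ethyl member as the lower.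

In free energy, the 3-fluorophenyl member has a barrier of 17.5 kcal/mol and the ethyl member one of 15.9 kcal/mol; the ethyl member's is the lower by 1.6 kcal/mol.

The barriers move by +11.8 kcal/mol for the 3-fluorophenyl member and by +11.7 kcal/mol for the ethyl member between electronic energy and free energy: the gap (the ethyl member's barrier less the 3-fluorophenyl member's) goes from -1.5 kcal/mol to -1.6 kcal/mol and so moves by 0.1 kcal/mol.

Among 79 counted pairs that 36 reactions of the class form, by size, the median move is 11.8 kcal/mol for a barrier and 0.2 kcal/mol for a gap, and eight gaps of ten move by 0.5 kcal/mol or less; counted over the 33 pairs whose gap is called in electronic energy: the same order in free energy in 30, the other order in none, too close to call in 3; this pair is one of those counted.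

Turning to a further pair of the class, the gap in free energy is estimated as the gap in electronic energy, plus or minus 0.5 kcal/mol in eight cases of ten; against a gap's 0.2 kcal/mol, a barrier's own median move is 11.8 kcal/mol: twice as much or more; these numbers are on the change of the kind of energy alone, not on how true the harmonic treatment is.

Worked on this pair: a move of 0.1 kcal/mol, within the allowance of 0.5 kcal/mol; and the order stands: the lower barrier is the ethyl member's in electronic energy and in free energy.

How often such an estimate holds was counted on some computed cases of the class; for further cases it may hold less often.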